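Student: In `C[N+:8](=[CH2:9])[CH-:7][C:4](C#N)=[C:6](C)[CH3:10]>>C[N:8]([CH3:9])/[CH:7]=[C:4](/C#N)[C:6](C)=[CH2:10]`, is H10-C9 the bond to make and H10-C10 the bond to break, and what is each molecule?

Tutor: Yes, H10-C9 is the new bond and H10-C10 is the one that is gone: H10 passes from C10 to C9.

The step drawn here, read from left to right, is a [1,6] shift of hydrogen from a methyl group, cis to the dipole on the far carbon of the vinyl group, to the methylene end of a vinyl azomethine ylide, giving an N-methyl-1-aminodiene.

On the left, N8 carries a formal positive charge and has three carbon neighbours: a methyl group, C9 through a double bond, and C7 through a single bond. C7 bears one hydrogen and a formal negative charge, and it is bonded to C4. C4 bears the cyano group and is joined to C6 by a double bond. C6 holds two methyl groups, and C10 is the one that gives up H10. The molecule on the left is the ylide. On the right stands a neutral diene with an amino group at its end. C9 is now a methyl group on N8, whose neighbours are two methyl groups and C7. N8-C9 drops to a single bond. C4-C7 rises to a double bond, and C6-C4 drops to a single bond. C10-C6 rises to a double bond, which makes C10 a methylene end beside the other methyl group on C6. The drawing of the right side carries neither formal charge.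

Reaction energies are differences between the reactant and the product, each at its lowest located minimum; the geometries come from B3LYP-D3(BJ)/def2-SVP and stay the same at both levels; electronic energies in the gas phase are used throughout.

The reaction energy of this step is -25.4 kcal/mol at M06-2X/def2-TZVP, -27.1 kcal/mol at ωB97M-V/def2-TZVP; that is a shift of -1.7 kcal/mol.

For this class (127 counted steps), the shift has a median of -1.7 kcal/mol, eight of ten from -2.6 kcal/mol to -1.0 kcal/mol; this step, one of those counted, lies inside that span.

Given a further step of the class, take 1.7 kcal/mol off its reaction energy at M06-2X/def2-TZVP to estimate the one at ωB97M-V/def2-TZVP, allowing 0.9 kcal/mol, that span's farthest reach from its median; the margin is on the shift between the two levels alone, not on how accurate either level is; a margin of more than half the median (0.9 kcal/mol on 1.7 kcal/mol) leaves the sign of the shift settled in eight cases of ten and its size open between -2.6 kcal/mol and -1.0 kcal/mol: what carries over is which way, not how far.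

On this step -25.4 kcal/mol less 1.7 kcal/mol gives -27.1 kcal/mol, which is the value computed at ωB97M-V/def2-TZVP to the tenth; taken over unchanged, the value at M06-2X/def2-TZVP would lie 1.7 kcal/mol from the one at ωB97M-V/def2-TZVP.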